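`C/[N+:2]([CH2-:9])=[CH:6]\C#N.CC(C)(C)[C:4]#[CH:5]`

A cyano group sits on C6, a methyl group on N2 and a tert-butyl group on C4 in `C/[N+:2]([CH2-:9])=[CH:6]\C#N.CC(C)(C)[C:4]#[CH:5]>>CC(C)(C)[C:4]1=[CH:5][CH2:9][N:2](C)[C@@H:6]1C#N`. The step drawn here, read from left to right, is a 1,3-dipolar cycloaddition of an azomethine ylide to an alkyne. The ylide on the left is a chain of three atoms: C9, N2 and C6. C9 is a methylene end with the formal minus charge, and N2 carries the formal plus charge. C6, at the far end of the ylide's carbon-nitrogen double bond, holds one hydrogen besides its cyano group. The alkyne partner is a terminal one: C5 has a single hydrogen, and C4 has the tert-butyl group in its place. On the right stands one neutral molecule, a five-membered ring made of C4, C5, C9, N2 and C6. Two bonds are new there. C6-C4 forms between the carbon with the cyano group and the carbon with the tert-butyl group, and C9-C5 forms between the methylene end and the terminal carbon of the alkyne. No bond is lost outright. The triple bond C4-C5 is a double bond in the ring, and the carbon-nitrogen double bond of the ylide is a single bond there. C6 is a stereocentre in the product, drawn as one definite configuration. Each reaction energy is taken between the separate, relaxed molecules of the two sides; one set of geometries, optimised at B3LYP-D3(BJ)/def2-SVP, serves both levels; all energies are electronic energies in the gas phase. For this step the calculation gives a reaction energy of -71.6 kcal/mol at M06-2X/def2-TZVP and of -77.1 kcal/mol at ωB97M-V/def2-TZVP; the shift is -5.5 kcal/mol. Over 482 counted steps of this class, the median shift is -5.5 kcal/mol and eight of ten fall between -6.7 kcal/mol and -4.3 kcal/mol; this step, one of those counted, lies inside that span. For a further step of this class, take 5.5 kcal/mol off its reaction energy at M06-2X/def2-TZVP to estimate the one at ωB97M-V/def2-TZVP; the margin is 1.2 kcal/mol (how far the span above reaches from its median); such a margin covers the move from one level to the other and says nothing of the error left at the second. Worked on this step, -71.6 kcal/mol less 5.5 kcal/mol makes -77.1 kcal/mol: the value at ωB97M-V/def2-TZVP, to the tenth.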